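Start with what the forecaster could see, and what it could not. It had the drawn structures, the bonds that change, the level of the calculation and the medium. It had no energy, no distance and no bond order from the calculation. You begin in the same place, so here is the step as drawn: `FC(F)(F)C(F)(F)[C:4](/[CH:5]=[CH:3]/COC[CH:1]=[CH2:6])=[CH2:7]>>FC(F)(F)C(F)(F)[C:4]1=[CH:5][C@H:3]2COC[C@H:1]2[CH2:6][CH2:7]1`. As drawn, from left to right, this step is an intramolecular Diels-Alder reaction.

What can you read off the drawing? The reactant is an open chain. C7 is a methylene end, double-bonded to C4, and C4 carries the perfluoroethyl group. C4 is joined to C5, and C5 is double-bonded to C3. From C3 a tether runs through a methylene, the ether oxygen and a second methylene to C1, and C1 is double-bonded to the methylene end C6. Two bonds form, C3-C1 and C7-C6. C5-C4 rises to a double bond, while C3-C5, C4-C7 and C1-C6 each drop to a single bond. The product holds a five-membered ring with the oxygen in it, fused to a six-membered carbocycle.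

What would you make of this with no numbers in hand? The forecaster reasoned that the tether would pull C3 and C1 into proximity. It expected that bond to be the shorter one at the transition state. The forecaster argued that C7-C6 should lag, since it would join two terminal carbons with no tether between them. It also thought the perfluoroethyl group next to C7 would make the diene slightly less willing to donate. For the height of the climb, the forecaster reasoned that a thermal reaction of an unactivated alkene with a mildly deactivated diene would be demanding. It expected the short tether to help and also to twist the diene out of its ideal arrangement. The forecaster concluded that these effects would balance at one figure for the electronic barrier from the reactant minimum. The forecaster pictured a central transition state, with both bonds partly formed and the geometry roughly midway.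

Now to the calculation. Before any energy, you need the convention: the level is ωB97M-V/def2-TZVP//B3LYP-D3(BJ)/def2-SVP in the gas phase, the energies are given in electronic energy and a barrier is counted from the minimum at the reactant end of the path, unless something else is named. How high is the climb? The calculation gives a barrier that comes to 20.4 kcal/mol in electronic energy above the minimum at the reactant end of the path at ωB97M-V/def2-TZVP//B3LYP-D3(BJ)/def2-SVP in the gas phase. The blind forecast of 26.0 kcal/mol for the barrier in electronic energy above the minimum at the reactant end of the path at ωB97M-V/def2-TZVP//B3LYP-D3(BJ)/def2-SVP in the gas phase turned out 5.6 kcal/mol too high. The step as a whole carries a reaction energy that comes to -44.9 kcal/mol in electronic energy between the minima at the two ends of the path at ωB97M-V/def2-TZVP//B3LYP-D3(BJ)/def2-SVP in the gas phase.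

How many stages does the path have? The path runs in one stage. The saddle point itself has a single imaginary frequency of 461i cm-1. What does that mode do? C3-C1 makes up 38% of the stretching of the two forming bonds in the imaginary mode, and C7-C6 makes up 62% of the stretching of the two forming bonds in the imaginary mode.

How close are the reacting carbons at that point? Take the tethered pair: the optimised structure has a C3-C1 distance of 2.33 Å at the transition state. The forecast of 2.15 Å for C3-C1 turned out 0.18 Å too short. Turn to the pair at the open end, where the same structure has a C7-C6 distance of 2.21 Å. The forecast of 2.40 Å for C7-C6 turned out 0.19 Å too long. For comparison, the two new bonds in the product have a C3-C1 distance of 1.55 Å at the product end of the path and a C7-C6 distance of 1.53 Å.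

Next you need one more convention: the charges are IAO charges and the bond orders are of Wiberg's kind, in the IAO basis, at B3LYP-D3(BJ)/def2-SVP. How far has the structure moved along the path? The saddle point shows a C3-C1 bond order of 0.28 at the transition state and a C7-C6 bond order of 0.38. Along the chain from C7 to C3, the same structure shows a C5-C4 bond order of 1.32, a C3-C5 bond order of 1.53 and a C4-C7 bond order of 1.47. At the vinyl end, it shows a C1-C6 bond order of 1.55. Put on a scale, C3-C1 stands at 29% of its change in bond order, and C7-C6 stands at 38% of its change in bond order. On average the two forming bonds stand at 33% of their change in bond order. The blind forecast that the transition state would be central does not hold: this is an early transition state.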